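A: `C[C:11](/N=[CH:4]/[NH2:2])=[CH:8]/[CH3:15]>>C[C:11]1([CH:8]=[CH2:15])N=[CH:4]1.[NH3:2]` is the first reaction and `C[NH:7][C:14](=[O:1])[CH:12](N)[C:6]#N>>N[CH:12]=[C:14]=[O:1].C[NH:7][C:6]#N` the second. They share no molecule. I take the first one whole. One open chain goes in, `C[C:11](/N=[CH:4]/[NH2:2])=[CH:8]/[CH3:15]`. C11 carries a methyl group, a double bond to C8 and a single bond to the unlabelled nitrogen. This nitrogen is doubly bonded to C4, and C4 bears one hydrogen and the amino group N2. At the other end of the chain C8 bears one hydrogen and the methyl carbon C15, on which H15 sits.
B: Name the bonds that change at C4.
A: C11-C4 forms and N2-C4 breaks. C4 keeps its double bond to the unlabelled nitrogen, and C11 keeps its single bond to it. The product ring has three members, two carbons and one nitrogen, with the carbon-nitrogen double bond inside it.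
B: And H15 on the methyl carbon C15?
A: C15-H15 breaks and N2-H15 forms. N2 leaves with three hydrogens, which is ammonia, `[NH3:2]`. C15-C8 rises to a double bond and C11-C8 drops to a single bond. The carbon-carbon double bond has moved along the chain by one place, and C11 in `C[C:11]1([CH:8]=[CH2:15])N=[CH:4]1` carries a vinyl group beside its methyl group.
B: Trace the changing bonds round, starting at C11.
A: C11, C4, N2, H15, C15, C8 and back to C11: the reacting atoms form a ring of six at the saddle point. The chain has ten bonds to hydrogen: three in each methyl group, one each on C8 and C4, two on N2. The level is ωB97M-V/def2-TZVP on geometries from B3LYP-D3(BJ)/def2-SVP in the gas phase throughout; each barrier is counted from the minimum at the reactant end of the path. A frequency calculation at B3LYP-D3(BJ)/def2-SVP gives the zero-point and thermal terms; the temperature is 298.15 K. The first reaction's barrier in kcal/mol: electronic energy 84.3; with zero-point energy 80.9; enthalpy 79.8; free energy (harmonic, 1 atm) 82.4; free energy (low modes after Grimme, 1 M) 82.3.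
B: Go on to the amide group at C14.
A: `C[NH:7][C:14](=[O:1])[CH:12](N)[C:6]#N` is again one molecule. C14 is the carbonyl carbon, doubly bonded to O1 and singly bonded to N7 and C12. N7 bears a methyl group and one hydrogen. C12 bears one hydrogen, an amino group and the cyano group, whose carbon is C6.
B: The cyano carbon C6 changes its neighbour, then.
A: Yes. C12-C6 breaks and N7-C6 forms, while the triple bond to the cyano nitrogen stays as drawn. N7-C14 breaks, and the amide group is gone. C12-C14 rises to a double bond. What remains is `N[CH:12]=[C:14]=[O:1]`, a ketene with the amino group on C12, and `C[NH:7][C:6]#N`, a cyanamide with the methyl group and one hydrogen on N7.
B: Place O1 relative to the changing bonds.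
A: N7, C14, C12 and C6 form a ring of four at the saddle point, and O1 is bound to C14 outside it. The amide has seven bonds to hydrogen: three in the methyl group, one on N7, one on C12, two in the amino group. Each of them stands on the same atom in the products. The barrier of the second reaction, kind by kind, in kcal/mol: 86.3 (electronic energy), 84.2 (with zero-point energy), 84.1 (enthalpy), 84.1 (free energy, harmonic, 1 atm), 84.2 (free energy, low modes after Grimme, 1 M). Moving the standard state from 1 atm to 1 M leaves both free-energy barriers as they are: in each reaction one species goes in and one saddle point comes out. The low modes' treatment after Grimme moves the first reaction's barrier by about -0.1 and the second's by about +0.2 kcal/mol in the last step, apart from the standard state.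
B: Compare the amino group that leaves with the cyano group that shifts.
A: In both reactions a single chain molecule falls into two fragments, and in both a group is handed over within a ring of changing bonds. In the first reaction two bonds form and two break, the amino group picks up a hydrogen on its way out, and a small ring is there at the end that was absent at the start. In the second reaction one bond forms and two break, the cyano group goes from carbon to nitrogen, and both products are open chains. The first molecule holds carbon, nitrogen and hydrogen alone; the second has a carbonyl oxygen too. Read off the drawings, in the first reaction a hydrogen is among the atoms whose bonds form or break, in the second reaction none is; both start from one molecule and end as more than one. Setting the departing ammonia beside the cyano shift, counted as the first reaction's barrier less the second's, the gap is -2.0 kcal/mol in electronic energy and -1.9 kcal/mol in free energy (low modes after Grimme, 1 M): it has moved by no more than 1.0 kcal/mol.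
B: For H15 going from C15 to N2, the first reaction's zero-point step, -3.4 kcal/mol, lies between the first and the last tenth of the 624 reactions from one molecule, where a hydrogen goes from carbon to nitrogen: median -3.9, first and last tenth -4.9 and -3.1 kcal/mol.
A: Now the cyano group's shift from C12 to N7: among the 2,894 reactions from one molecule with no hydrogen among the atoms whose bonds form or break, whose changing bonds close a ring of four, the zero-point step has a median of -1.9 and its first and last tenth at -3.3 and -0.8 kcal/mol: the second reaction's, -2.1 kcal/mol, lies between these two tenths. Amidine and amide side by side again: adding zero-point energy moves the first reaction's barrier by -3.4 and the second reaction's by -2.1 kcal/mol: the first reaction's step is the lower by 1.3 kcal/mol.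
B: With C15-H15 breaking and N2-H15 forming, the first reaction has ten modes above 2,500 cm-1 in the reactant and nine at the saddle point; the second has seven and seven; in both the first count equals the number of bonds to hydrogen atoms.
A: Sorted into hydrogen stretches and the remainder, of the two zero-point steps the modes above 2,500 cm-1 give -4.9 in the first reaction and +0.2 kcal/mol in the second, 5.1 kcal/mol apart, the lower in the first reaction; all other modes together give +1.5 in the first and -2.3 kcal/mol in the second. Looking to other pairs built like the amidine and the amide, the zero-point step is the lower where a hydrogen is among the atoms whose bonds form or break, as in 78 of 100 pairs of this kind. The modes above 2,500 cm-1 are the stretches of the bonds to hydrogen; in the first reaction the hydrogen whose bond breaks has no such stretch at the saddle point, and that stretch's zero-point energy comes off the barrier.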